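Start with the bonds to make and break, by label, and read them off this drawing: `N#CC[N:9]=[N+:8]=[N-:5].COC(=O)[CH:7]=[CH2:1]>>COC(=O)[C@@H:7]1[N:9](CC#N)[N:8]=[N:5][CH2:1]1`. As drawn, from left to right, this step is a 1,3-dipolar cycloaddition of an azide to an alkene.

N9-C7 and N5-C1 are the two new bonds. Nothing is marked as breaking outright: no atom leaves, and every atom of both reactants ends up in the one product. N9-N8 drops to a single bond. C7-C1 drops to a single bond as well. N8-N5 is drawn double in the azide and double in the product, so the drawing alone says nothing about it.

Now the molecules, one at a time. `N#CC[N:9]=[N+:8]=[N-:5]` is an organic azide: a chain of three nitrogens, N9, N8 and N5, with a formal plus on N8 and a formal minus on N5. N9 is the substituted end of the chain. It carries a cyanomethyl group, with one methylene between N9 and the cyano group. N5 is the bare end and bears nothing. `[CH2:1]=[CH:7]C(=O)OC` is methyl acrylate, an alkene with two different ends. C1 is an unsubstituted methylene end. C7 bears one hydrogen and the methyl ester group, whose carbonyl carbon is bonded straight to C7.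

`COC(=O)[C@H:7]1[CH2:1][N:5]=[N:8][N:9]1CC#N` has a five-membered ring of three nitrogens and two carbons, running N9, N8, N5, C1, C7 and back to N9. The formal charges are gone from the drawing. N9 now has three single bonds: to N8, to C7 and to the cyanomethyl group. The substituted azide end has joined the ester-bearing carbon, and the bare end has joined the methylene carbon. That puts the two substituents on neighbouring ring atoms, N9 and C7, while C1 stays a ring methylene between C7 and N5. C7 now has four different substituents and is drawn as a single stereocentre.

At the saddle point the reacting atoms N9, N8, N5, C1 and C7 form a ring of five atoms, and the ester carbonyl group lies s-trans to the reacting C7-C1 double bond.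

Energies are electronic, at B3LYP-D3(BJ)/def2-SVP in the gas phase, counted from the complex of the two partners; how far a bond has come means the share made of its change in Wiberg bond order between the path's two ends. This step's barrier is 16.4 kcal/mol and its reaction energy -20.0 kcal/mol. The saddle point has N9-C7 at 2.17 Å (bond order 0.30) and N5-C1 at 2.07 Å (bond order 0.41). There the two forming bonds have come 36% of their way on the mean; in its class, 434 steps computed alike, the median is 35% and eight of ten lie between 26% and 39%: this step lies inside that span. Halved at the median of their reaction energies, -21.0 kcal/mol, these steps show a median of 34% at the saddle points of the more downhill half and of 37% in the other half: in this class the bonds have come less far at the saddle points of the more downhill steps; this step is of the less downhill half. Its class beside two others computed alike, in the order of their median reaction energies; each gives that median and the median of how far the bonds have come at the saddle points: 65 steps of the kind a loss of carbon dioxide from a dioxazolone to an isocyanate (the Lossen type): -46.0 kcal/mol, 45%; this step's own class, 434 steps: -21.0 kcal/mol, 35%; 34 steps of the kind a [2+2] cycloreversion of a beta-lactam to an alkene and an isocyanate: +13.8 kcal/mol, 66%. On a next step of this step's class allow for 9 points to either side of the class's median: eight of ten or more of its steps lie within that; less far the more downhill that next step is.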